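This case turns on the groups that sit beside the bond joining a pyridine ring to a pyrrole ring: `[cH:6]1cnc[c:7]([c:8]1-[c:4]1[cH:3]c([nH][c:10]1-[c:11]1ccc(c[cH:9]1)F)C1CCN(CC1)C)[CH3:2]`. The moving part is C8-C4, with the pyridine ring on C8 and the pyrrole ring on C4. Around C8-C4, C10 bears an aryl ring, C3 bears a hydrogen, C7 bears a methyl group and C6 bears a hydrogen. The motion is a biaryl-type turn through the plane. The aryl ring on C10 is a fluorophenyl ring, and the pyrrole ring also carries a piperidine ring, bonded at the carbon next to C3. The neural network potential OrbMol v2 gave structures and energies.

A forecaster read the drawing and judged that the pyridine ring sat well turned from the pyrrole ring at the start, clear of both the methyl against H3 contact and the fluorophenyl ring, although the five-membered ring splayed its substituents outward and relieved some crowding. The forecaster held that the weak conjugation between the electron-rich pyrrole and the electron-poor pyridine was unable to flatten so crowded an arrangement. The passage in view seemed the easier of the flat ones, with the methyl going by the small H3 instead of the aryl ring. The methyl was thought to press on H3, softened by the wide exterior angle of the pyrrole and by rotation of the methyl. H6 was taken to push against C11, with the fluorophenyl ring turning to present its pi face while the bonds at C4 bent apart. Regained conjugation was counted as returning a little energy. The forecaster therefore placed the cost above that of a single methyl-against-hydrogen passage, tempered by the flexibility of the system.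

The calculation then gives its own account. The potential imitates ωB97M-V in def2-TZVPD. At the saddle point C7 faces C3 and C6 faces C10. A second flat form, C7 beside C10, was left out. At the start the angle between the two ring planes is about 55°, at the transition state 0°, at the end about 55°. The guess of 64° for the twist at the start was about 9° too wide. At the saddle point the torsion C7-C8-C4-C10 comes to 180°. At the transition state, where C7 meets C3, H2···H3 is down to 2.10 Å. Where C6 passes C10, the nearest approach is H6···C11 at 2.30 Å. C10-C11 turns as well on the way. C8-C4 stays at 1.48 Å throughout. The angle C8-C4-C3 moves from 127° at the start to 128° in the transition structure and to 127° at the end. Values are gas-phase electronic energy, counted from the starting form, save where noted. The end lies at 0.2 kcal/mol in electronic energy against the start, which counts as level. In free energy at 298 K the end lies at 0.1 kcal/mol against the start. The computation yields a barrier of 6.3 kcal/mol in electronic energy and a barrier of 7.7 kcal/mol in free energy at 298 K, Grimme's treatment of low modes. The barrier rests on a single initial conformer. On the barrier in electronic energy the forecaster said 7.0 kcal/mol, which is 0.7 kcal/mol too high.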